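`FC(F)(F)[C:7]([CH:1]=[C:3]=[O:10])=[O:4].[CH2:9]=[O:2]>>FC(F)(F)[C:7]1=[CH:1][C:3](=[O:10])[O:2][CH2:9][O:4]1`

`N#CC[C:7](=[O:4])[CH:1]=[C:3]=[O:10].[CH2:9]=[O:2]>>N#CC[C:7]1=[CH:1][C:3](=[O:10])[O:2][CH2:9][O:4]1`

The two reactions shown share their class: either one, taken from left to right as drawn, is a [4+2] cycloaddition of an alpha-oxoketene with a carbonyl compound to a 1,3-dioxin-4-one.

A single group separates the two reactions: the trifluoromethyl member has a trifluoromethyl group on C7, and the cyanomethyl member has a cyanomethyl group there. On the left-hand side of each reaction stand two molecules. One is the alpha-oxoketene, in which C7 carries O4 by a double bond and is joined by a single bond to C1, with C1 double-bonded to C3 and C3 double-bonded to O10. The other is the carbonyl compound, with O2 double-bonded to the methylene carbon C9. The right-hand side of each reaction holds one molecule with a six-membered ring. In both members O4-C9 forms and C3-O2 forms, and these two new bonds close the ring. O4-C7 drops to a single bond, C1-C3 drops to a single bond and C9-O2 drops to a single bond, while C7-C1 rises to a double bond. On each side the changed group stands on C7, an atom whose bonds to O4 and C1 change, and C7 is next to O4, one end of the new bond O4-C9.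

A reaction energy is, for both members, the difference between the separate, relaxed molecules of the two sides, left-hand side subtracted from right-hand side; neither the kind of energy nor the medium changes: each number is an electronic reaction energy in the gas phase; at neither level is a structure relaxed again: reactants and products stand as optimised at B3LYP-D3(BJ)/def2-SVP; reaction energies are ranked with their signs, the more negative being the lower, and not ranked at 1.0 kcal/mol or less apart.

The reaction energies at M06-2X/def2-TZVP are -36.8 kcal/mol (the trifluoromethyl member) and -35.6 kcal/mol (the cyanomethyl member), so that the trifluoromethyl member lies 1.2 kcal/mol lower.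

For the reaction energy at ωB97M-V/def2-TZVP the calculation returns -34.1 kcal/mol for the trifluoromethyl member and -33.0 kcal/mol for the cyanomethyl member; the trifluoromethyl member's reaction energy is the lower of the two, by 1.1 kcal/mol.

On paper, the cyanomethyl member's reaction forwards and the trifluoromethyl member's backwards add up to an exchange, whose energy is the cyanomethyl member's reaction energy less the trifluoromethyl member's.

Between M06-2X/def2-TZVP and ωB97M-V/def2-TZVP the shifts in reaction energy are +2.7 kcal/mol for the trifluoromethyl member, +2.6 kcal/mol for the cyanomethyl member: the difference goes from +1.2 kcal/mol to +1.1 kcal/mol, a change of 0.1 kcal/mol.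

From 470 reactions of this class 828 pairs were formed and counted: a reaction energy shifts by 1.9 kcal/mol in the median, a difference by 0.3 kcal/mol (sizes only); eight in ten differences change by 0.5 kcal/mol at most; of 571 pairs with a lower member at M06-2X/def2-TZVP, that member is still the lower at ωB97M-V/def2-TZVP in 531, the other one in none, and the call is too close in 40; this pair was itself counted for the class.

On a further pair from this class, estimate the difference at ωB97M-V/def2-TZVP by the one at M06-2X/def2-TZVP; eight times out of ten the two lie within 0.5 kcal/mol; of the 571 ranked pairs the ranking survives in 531; one reaction energy alone shifts by 1.9 kcal/mol in the median, at least double the 0.3 kcal/mol of a difference; agreement between the two settings is counted; the accuracy of either level is a separate matter.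

Held against that rule, this pair's difference changes by 0.1 kcal/mol, within the rule's 0.5 kcal/mol; the ranking is the same both times: the trifluoromethyl member lies lower at M06-2X/def2-TZVP and at ωB97M-V/def2-TZVP.

How often such an estimate holds was counted on some computed cases of the class; for further cases it may hold less often.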